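Question: what does "the barrier" of the cycloaddition `FC(F)(F)/[CH:9]=[CH:1]/[CH:4]=[CH2:5].C=CC(=O)[CH:6]=[CH2:7]>>C=CC(=O)[C@H:6]1[C@@H:9](C(F)(F)F)[CH:1]=[CH:4][CH2:5][CH2:7]1` mean, and how does its value depend on the kind of energy quoted?

Start from the structures. The diene `[CH2:5]=[CH:4]/[CH:1]=[CH:9]/C(F)(F)F` carries a trifluoromethyl group on C9, while its other end, C5, is a plain methylene end. In `C=CC(=O)[CH:6]=[CH2:7]` the reacting carbon C6 sits next to the carbonyl group, and C7 is a methylene end. C5-C7 forms and C9-C6 forms in the same step, so a cyclohexene closes in which the trifluoromethyl group and the acyl group stand on neighbouring ring carbons. The reacting atoms form a ring of six atoms at the transition state, which is endo, with the carbonyl group s-cis to the reacting C6-C7 double bond.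

The forecaster reasoned that the trifluoromethyl group pulls electrons out of the diene and spoils the polarity match with a dienophile that it thought electron-poor. It expected the barrier to lie above that of an unsubstituted diene with an acrylate-type partner. The forecaster thought that the two substituents next to each other would add a further cost. For the reaction energy it reasoned that two pi bonds are traded for two sigma bonds, and it expected the lost conjugation of the diene to trim the release of energy somewhat.

The convention comes before any value: barriers are counted from the separated molecules; unless something else is named they are given in electronic energy, in the gas phase, at ωB97M-V/def2-TZVP//B3LYP-D3(BJ)/def2-SVP. On that footing the saddle point has a barrier in electronic energy above the separated molecules at ωB97M-V/def2-TZVP//B3LYP-D3(BJ)/def2-SVP in the gas phase that comes to 14.3 kcal/mol. The blind forecast of 19.5 kcal/mol for the barrier in electronic energy above the separated molecules at ωB97M-V/def2-TZVP//B3LYP-D3(BJ)/def2-SVP in the gas phase lies 5.2 kcal/mol over the calculated value. As for the energy of the whole step, the blind forecast of -39.0 kcal/mol for the reaction energy in electronic energy between the separate, relaxed molecules of the two sides at ωB97M-V/def2-TZVP//B3LYP-D3(BJ)/def2-SVP in the gas phase lies 6.6 kcal/mol over the calculated value.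

Now to the kinds of energy. With the vibrations included, going from electronic energy to electronic energy with zero-point energy at B3LYP-D3(BJ)/def2-SVP in the gas phase raises the barrier, counted from the separated molecules, by 2.0 kcal/mol. The thermal step follows: going from electronic energy to enthalpy at B3LYP-D3(BJ)/def2-SVP in the gas phase raises the barrier, counted from the separated molecules, by 1.1 kcal/mol. The free energy is next, where going from electronic energy to free energy (harmonic, 1 atm) at B3LYP-D3(BJ)/def2-SVP in the gas phase raises the barrier, counted from the separated molecules, by 15.6 kcal/mol. Treating the low modes differently leads to a barrier in free energy (low modes after Grimme, 1 atm) above the separated molecules at ωB97M-V/def2-TZVP//B3LYP-D3(BJ)/def2-SVP in the gas phase that comes to 30.5 kcal/mol. The standard state of a free energy for dissolved species fixes each species at unit molar concentration in place of unit pressure. With that standard state the same saddle point shows a barrier in free energy (low modes after Grimme, 1 M) above the separated molecules at ωB97M-V/def2-TZVP//B3LYP-D3(BJ)/def2-SVP in the gas phase that comes to 28.6 kcal/mol.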